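A ring of six reacting atoms stands at the saddle point of this step, `Cl[C:8]1=[CH:2]C[CH:7]=[CH:1]1.Clc1ccccc1[CH:3]=[O:9]>>Clc1ccccc1[C@@H:3]1[C@@H:7]2C[C@@H:2]([C:8](Cl)=[CH:1]2)[O:9]1`: C7, C1, C8, C2, O9 and C3, in that order around the ring. The transition state is exo. As drawn, from left to right, this step is a hetero-Diels-Alder reaction of a diene with a heterodienophile.

What do the drawn structures ask of that ring? The diene `Cl[C:8]1=[CH:2]C[CH:7]=[CH:1]1` is a five-membered ring with chlorine on C8. Its double bonds run between C8 and C2 and between C7 and C1, and a single bond joins C1 to C8. The partner `[O:9]=[CH:3]c1ccccc1Cl` has a carbon-oxygen double bond between C3 and O9, and C3 stands on a benzene ring that bears a chlorine on the neighbouring ring carbon. Two bonds form: C7-C3 forms and C2-O9 forms. C1-C8 rises to a double bond. C7-C1 drops to a single bond, C8-C2 drops to a single bond, and C3-O9 drops to a single bond. The product `Cl[C:8]1=[CH:1][C@H:7]2C[C@@H:2]1[O:9][C@@H:3]2c1ccccc1Cl` keeps its chlorine on C8, which now carries the double bond to C1.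

Where do the geometries come from? The saddle point and the minima on both sides were optimised at B3LYP-D3(BJ)/def2-SVP in the gas phase, and each other level here is a single point on those geometries.

Energies are given in electronic energy at B3LYP-D3(BJ)/def2-SVP in the gas phase and a barrier is counted from the separated molecules, unless something else is named. What does the single point at ωB97M-V/def2-TZVP do to the barrier of this step? From B3LYP-D3(BJ)/def2-SVP to ωB97M-V/def2-TZVP//B3LYP-D3(BJ)/def2-SVP the barrier, counted from the separated molecules, rises by 3.2 kcal/mol; both barriers are in electronic energy in the gas phase.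

And what does the single point at ωB97X-D/6-311+G(d,p) do to it? From B3LYP-D3(BJ)/def2-SVP to ωB97X-D/6-311+G(d,p)//B3LYP-D3(BJ)/def2-SVP the barrier, counted from the separated molecules, rises by 4.5 kcal/mol; both barriers are in electronic energy in the gas phase.

What, then, are the barriers themselves for this one saddle point? The calculation starts from a 16.9 kcal/mol barrier above the separated molecules, in electronic energy at B3LYP-D3(BJ)/def2-SVP in the gas phase. The first single-point level yields a 20.1 kcal/mol barrier above the separated molecules, in electronic energy at ωB97M-V/def2-TZVP//B3LYP-D3(BJ)/def2-SVP in the gas phase. The second single-point level yields a 21.4 kcal/mol barrier above the separated molecules, in electronic energy at ωB97X-D/6-311+G(d,p)//B3LYP-D3(BJ)/def2-SVP in the gas phase.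

What lies between the two ends of the step, the diene with its partner on one side and the product on the other? The optimisation gives a reaction energy that comes to -8.9 kcal/mol between the separate, relaxed molecules of the two sides, in electronic energy at B3LYP-D3(BJ)/def2-SVP in the gas phase. Next comes a reaction energy that comes to -12.1 kcal/mol between the separate, relaxed molecules of the two sides, in electronic energy at ωB97M-V/def2-TZVP//B3LYP-D3(BJ)/def2-SVP in the gas phase. The list closes with a reaction energy that comes to -10.1 kcal/mol between the separate, relaxed molecules of the two sides, in electronic energy at ωB97X-D/6-311+G(d,p)//B3LYP-D3(BJ)/def2-SVP in the gas phase.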